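`C/[N:5]=[CH:3]/[O:6][C:1](=O)C1CCC1`

Start with the groups: N5 carries a methyl group, C3 next to it carries one hydrogen, and C1 is a carbonyl carbon with a cyclobutane ring on it. The whole step as drawn is `C/[N:5]=[CH:3]/[O:6][C:1](=O)C1CCC1>>C[N:5]([CH:3]=[O:6])[C:1](=O)C1CCC1`. The step drawn here, read from left to right, is a Mumm rearrangement.

On the left side, the molecule has a chain running from N5 through C3 and O6 to C1, with a double bond between N5 and C3 and single bonds from C3 to O6 and from O6 to C1. The carbonyl oxygen on C1 makes up the one carbon-oxygen double bond of this molecule. On the right side, the molecule has N5 at its centre, with three carbon neighbours: the methyl carbon, C3 and C1. It is an imide, with two carbonyl groups on N5. C3 is a formyl carbon here, and O6 is its carbonyl oxygen. N5-C1 is the new bond on the product side. O6-C1 is gone, and C1 passes from O6 to N5. C3-O6 rises to a double bond. C3-N5 drops to a single bond. N5 bears no hydrogen on either side, and O6 ends with C3 as its one neighbour.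

Only the level of the energy changes: the geometries are those of B3LYP-D3(BJ)/def2-SVP; the comparison is of electronic energies in the gas phase; reaction energies are differences between the reactant and the product, each at its lowest located minimum. For this step the calculation gives a reaction energy of -22.5 kcal/mol at B3LYP-D3(BJ)/def2-SVP and of -20.6 kcal/mol at ωB97M-V/def2-TZVP: the reaction energy shifts by +1.9 kcal/mol. Among the 147 steps counted for this class, the shift has a median of +2.3 kcal/mol, eight of ten from +1.5 kcal/mol to +3.1 kcal/mol; this step is among those counted and lies inside that span. For a further step in this class, the reaction energy at ωB97M-V/def2-TZVP is estimated as the one at B3LYP-D3(BJ)/def2-SVP plus 2.3 kcal/mol, with a margin of 0.8 kcal/mol, that span's farthest reach from its median; that margin is on the change of level alone. This step by the rule: -22.5 kcal/mol plus 2.3 kcal/mol comes to -20.2 kcal/mol, where ωB97M-V/def2-TZVP gives -20.6 kcal/mol; 0.4 kcal/mol apart, inside the margin.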